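Start at the reactant end, with the two molecules lying next to each other and every bond still as drawn. One partner is `C/[N+:4]([CH2-:3])=[CH:5]\C#N`. Its nitrogen N4 carries a methyl group and a formal positive charge, and it sits between two carbons: the methylene end C3, drawn with the negative charge, and C5, which bears the cyano group. The other partner is `C/[CH:2]=[CH:9]/[N+](=O)[O-]`, an alkene in which C2 carries a methyl group and C9 carries the nitro group. The product is `C[N:4]1[CH2:3][C@@H:2](C)[C@H:9]([N+](=O)[O-])[C@H:5]1C#N`, a five-membered ring made of one nitrogen and four carbons, with the cyano, nitro and methyl groups on neighbouring ring carbons.

Reading the two sides against each other gives the list of changes. C3-C2 forms and C5-C9 forms, and these two new bonds close the ring. C9-C2 and N4-C5 each drop to a single bond. The calculation follows the exo arrangement of the two partners.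

Three things are open for anyone who wants to use this reaction. How high is the climb? Where on the way does the top of the climb lie? And do the two new bonds close as a pair, or does one go and then the other?

Two conventions are needed to read what comes next: by bond order is meant the Wiberg bond order in the IAO basis, and energies are given in electronic energy at B3LYP-D3(BJ)/def2-SVP in the gas phase, unless something else is named, and a barrier is counted from the complex of the two partners.

The place to look is near the top of the climb, at the two gaps between the partners, the one from the methylene end to the methyl-bearing alkene carbon and the one from the cyano-bearing carbon to the nitro-bearing carbon. There, at 26% of the stretch of the path in which the bonds change the electronic energy at B3LYP-D3(BJ)/def2-SVP in the gas phase is 1.8 kcal/mol above the complex of the two partners, with C5-C9 at 2.64 Å (bond order 0.17), C3-C2 at 2.25 Å (0.34). As for the position of the saddle point itself, the transition state comes at 22% of the stretch of the path in which the bonds change.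

For the height of the climb the path itself shows a barrier of 1.8 kcal/mol in electronic energy above the complex of the two partners at B3LYP-D3(BJ)/def2-SVP in the gas phase. A second treatment on the same geometries returns a barrier of 3.8 kcal/mol in electronic energy above the complex of the two partners at ωB97M-V/def2-TZVP//B3LYP-D3(BJ)/def2-SVP in the gas phase.

Now go to the product end and look at the same two carbon-carbon contacts once more, this time as ring bonds of the new heterocycle. Close to the end, at 97% of the stretch of the path in which the bonds change the electronic energy at B3LYP-D3(BJ)/def2-SVP in the gas phase is 31.6 kcal/mol below the complex of the two partners, with C5-C9 at 1.77 Å (bond order 0.82), C3-C2 at 1.56 Å (0.96).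

That leaves the question of sequence, which matters for how one pictures the ring closing. On this the calculation is explicit: along the path C3-C2 changes before C5-C9.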